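Student: From the drawn structures alone, how high a barrier and what kind of saddle point would somebody have guessed for this fragmentation, and what does the calculation give?

Let us begin with what the forecaster could see, and what not. It had the drawn reaction, `NC(=O)[CH2:4][CH2:2][CH2:5][OH:3]>>[O:3]=[CH2:5].[H][H].NC(=O)[CH:4]=[CH2:2]`, the list of bonds that change, and the method; it had no number from the calculation. The reactant `NC(=O)[CH2:4][CH2:2][CH2:5][OH:3]` is a chain with a primary amide group at one end and a hydroxyl group at the other. On the product side stand `[CH2:5]=[O:3]`, `[H][H]` and `[CH2:2]=[CH:4]C(N)=O`. Reading the labels, C4-H4 breaks, C2-C5 breaks and O3-H3 breaks, while H4-H3 forms. C4-C2 rises to a double bond, and C5-O3 rises to a double bond as well. The reacting atoms H4, C4, C2, C5, O3 and H3 close a ring of six atoms at the transition state.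

The forecaster reasoned that three sigma bonds would have to be paid for with only one new sigma bond and two pi bonds in return. It reasoned that this return would not cover the cost, so the barrier should be large. The forecaster thought that the amide group next to C4 would help somewhat by conjugating with the developing double bond. It reasoned further that the lone pairs on the hydroxyl oxygen would push toward the new carbonyl group and assist the cleavage of the carbon-carbon bond. Even so, the forecaster judged that joining two hydrogens of opposite polarity inside such a ring would be intrinsically difficult. Because the forecaster assumed an energetically costly step, it expected a transition state that looks like the products. The carbon-carbon bond should then be stretched a long distance, and the two hydrogens should stand close to their final spacing.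

Bond orders (Wiberg, IAO basis) and IAO charges are ours, at B3LYP-D3(BJ)/def2-SVP on the geometries of the data set of Grambow, Pattanaik and Green, as is any energy named at that level. The saddle point and the energies at B97-D3/def2-mSVP are that set's own: electronic energies in the gas phase, each side as the set optimised it, the molecules of a side together as one complex. The set checked that the motion of the imaginary mode fits the bonds that change, and it reports no path followed down from the saddle point.

Take the geometry of the ring before the energies. For the carbon-carbon bond, the optimised structures have C2-C5 at 1.53 Å in the reactant and C2-C5 at 2.10 Å at the transition state. On this distance, the forecast of 2.15 Å for C2-C5 came out 0.05 Å too long, which counts as a hit. The two hydrogens come next: the saddle point shows H4-H3 at 0.83 Å, to be set beside H4-H3 at 0.75 Å in the products' complex. The blind forecast of 0.98 Å for H4-H3 at the transition state came out 0.15 Å too long, which counts as a hit. The bonds that hand over these hydrogens are stretched too, with C4-H4 at 1.67 Å and O3-H3 at 1.47 Å. The vibrational analysis of this structure has a single imaginary frequency of 891i cm-1.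

Bond orders put the same picture into shares. On how far each has come: C4-H4 has made 73% of its change in bond order at the transition state, and O3-H3 has made 71% of its change in bond order. Beside these, H4-H3 has made 63% of its change in bond order, and C2-C5 has made 58% of its change in bond order. The bonds that only change their order show a bond order of 1.48 for C4-C2 and a bond order of 1.51 for C5-O3. Over the whole set, the four forming and breaking bonds have made 66% of their change in bond order on average. As to the look of the saddle point, the blind forecast that the transition state would be late holds: this is a late transition state.

The charges on the two hydrogens can be compared between the pictures. The hydroxyl hydrogen is H3 with a charge of 0.35 e in the reactant and H3 with a charge of 0.13 e at the transition state. Its partner is H4 with a charge of 0.13 e in the reactant and H4 with a charge of -0.04 e at the transition state.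

Now the energies. Between the two sides the calculation finds a 39.7 kcal/mol reaction energy. For the back reaction there is a reverse barrier of 29.1 kcal/mol above the products' complex. In the forward direction the saddle point stands as a 68.8 kcal/mol barrier above the reactant. Against that height, the blind forecast of 66.0 kcal/mol for the barrier came out 2.8 kcal/mol too low.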